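Which bonds have to be made and which broken in `O=[S@:4]1[O:8][CH2:3][CH:9]=[CH:6][C@H:1]1c1ccccc1Cl>>O=[S:4]=[O:8].Clc1ccccc1/[CH:1]=[CH:6]/[CH:9]=[CH2:3]`? As drawn, from left to right, this step is a retro-hetero-Diels-Alder loss of sulfur dioxide from a sultine to a diene. You lose C1-S4 and C3-O8, and those are the two bonds that break; no pair of atoms that stood apart on the left is joined on the right. What is new, then? C1-C6 rises to a double bond, C9-C3 rises to a double bond, and O8-S4 rises to a double bond, while C6-C9 drops to a single bond. Now look at the left side. You have one molecule, a six-membered ring made of S4, O8, C3, C9, C6 and C1. What sits on those atoms? S4 carries a second oxygen, doubly bonded, outside the ring; C3 is a methylene group; C9 and C6 carry one hydrogen each; C1 carries one hydrogen and an ortho-chlorophenyl group. Both S4 and C1 are drawn as stereocentres. And the right side? You have two molecules. One is sulfur dioxide, S4 with O8 and that second oxygen. The other is an open chain of four carbons, C1, C6, C9 and C3, with the chlorophenyl group on C1 and a methylene end at C3, and you see the C1-C6 double bond drawn trans.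

By reaction energy is meant the difference between the separate, relaxed molecules of the two sides; the comparison is of electronic energies in the gas phase; both levels are run on one set of geometries, from B3LYP-D3(BJ)/def2-SVP. For this step the calculation gives a reaction energy of 12.7 kcal/mol at B3LYP-D3(BJ)/def2-SVP and of 7.2 kcal/mol at ωB97M-V/def2-TZVP; that is a shift of -5.5 kcal/mol. In this class, with 326 steps counted, shifts run from -6.9 kcal/mol to -4.1 kcal/mol in eight cases of ten, with a median of -5.8 kcal/mol; among those counted, this step lies inside that span. On a further step of the class, the estimate of the reaction energy at ωB97M-V/def2-TZVP is the value at B3LYP-D3(BJ)/def2-SVP less 5.8 kcal/mol, usually to within 1.7 kcal/mol (how far that span reaches from its median); the margin is on the shift between the two levels alone, not on how accurate either level is. This step by the rule: 12.7 kcal/mol less 5.8 kcal/mol comes to 6.9 kcal/mol; the value computed at ωB97M-V/def2-TZVP is 7.2 kcal/mol; the two values lie 0.3 kcal/mol apart, inside the margin.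

How often such an estimate holds was counted on some computed cases of the class; for further cases it may hold less often.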